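Which bonds have to be made and broken in `C=CC[N+:7](=[CH2:2])[O-:3].CC(=O)O[CH:4]=[CH2:8]>>C=CC[N:7]1[CH2:2][CH2:8][C@H:4](OC(C)=O)[O:3]1`? Two new bonds have to be made, C2-C8 and O3-C4, and nothing breaks outright. And the bonds already there? C2-N7 drops to a single bond, and C8-C4 drops to a single bond.

Now read the partners one at a time. On the left you have a nitrone: N7 carries an allyl group, a double bond to the methylene carbon C2, and the oxygen O3. As drawn, N7 bears a formal positive charge and O3 a formal negative charge, so C2 and O3 are the two ends of the unit that reacts. The double bond of the allyl group stands unchanged on both sides of the arrow, so you can leave it out of the count.

The other partner is vinyl acetate. Its double bond joins the methylene carbon C8 to C4, and C4 carries the ester oxygen of the acetate group. Which end goes where? Read the labels: the methylene carbon C8 bonds to the methylene carbon C2, and O3 bonds to C4. C4 therefore ends up with two oxygens on it, O3 and the ester oxygen.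

What do you get? Walk round the product from N7 through C2, C8, C4 and O3 and you are back at N7: a ring of five atoms as drawn, an isoxazolidine. The allyl group stays on N7, the acetate group stays on C4, and the formal charges are gone. C4 is drawn as a defined stereocentre.

And the transition state? C2-C8 and O3-C4 form in the same step, and the optimised structure of the transition state has its reacting atoms in a ring of five atoms, with an endo shape.

No structure was relaxed in a solvent: each number there rests on single points at the gas-phase geometries and is set against the gas phase; energies are electronic, at B3LYP-D3(BJ)/def2-SVP, the barrier counted from the complex of the two partners; 0.5 kcal/mol or less counts as about the same. The calculation gives this step a barrier of 14.8 kcal/mol in the gas phase. The conductor-like model raises the barrier by 0.4 kcal/mol in acetonitrile and raises it by 0.2 kcal/mol in toluene: both count as about the same as in the gas phase. SMD lowers the barrier by 0.1 kcal/mol in acetonitrile and lowers it by 0.3 kcal/mol in toluene: both count as about the same as in the gas phase. Which of the two continuum models is used, the conductor-like one or SMD, moves the barrier by no more than 0.5 kcal/mol for either solvent. The charges are IAO charges. The labelled atoms are N7, C2 and O3 of the nitrone and C4 and C8 of vinyl acetate: at them C2-C8 and O3-C4 form, C2-N7 drops to a single bond and C8-C4 drops to a single bond. Signs aside, the labelled atoms bear 0.25 e less charge at the transition state than at the reactant end of the path. Of every 100 steps computed alike whose labelled atoms bear over 0.10 e less charge, signs aside, at the transition state, acetonitrile in the conductor-like model lowers the barrier in 31, leaves it about the same in 36 and raises it in 33: this step is one of the 36 with about the same barrier; in SMD acetonitrile leaves this step's barrier about the same.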